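`[BH3-:6][NH3+:8].COC[C:3](c1ccncc1)=[O:4]>>[BH2:6][NH2:8].COC[C@@H:3](c1ccncc1)[OH:4]`

`[BH3-:6][NH3+:8].COC[C:3](c1ccccc1Cl)=[O:4]>>[BH2:6][NH2:8].COC[C@@H:3](c1ccccc1Cl)[OH:4]`

Taken from left to right as drawn, the one reaction is a transfer of two hydrogens from an amine borane to a carbonyl group and so is the other.

Common to the 4-pyridyl member and the 2-chlorophenyl member is the amine borane on the left-hand side, `[BH3-:6][NH3+:8]`, drawn with a formal negative charge on B6 and a formal positive charge on N8. Beside it stands a ketone whose carbonyl carbon C3 carries a methoxymethyl group and an aromatic ring: `COC[C:3](=[O:4])c1ccncc1` in the 4-pyridyl member, `COC[C:3](=[O:4])c1ccccc1Cl` in the 2-chlorophenyl member. The right-hand side of each reaction holds the uncharged `[BH2:6][NH2:8]` and a secondary alcohol, `COC[C@H:3]([OH:4])c1ccncc1` in the 4-pyridyl member and `COC[C@H:3]([OH:4])c1ccccc1Cl` in the 2-chlorophenyl member. In both reactions, the right-hand side has two bonds that the left-hand side lacks, H8-O4 and H6-C3, and two bonds are gone, H8-N8 and B6-H6. C3-O4 drops to a single bond. The one group that is changed is the aromatic ring, and on both sides it sits directly on C3, an atom whose bonds change. In the 4-pyridyl group, the ring nitrogen stands opposite the ring carbon bonded to C3. In the 2-chlorophenyl group, the chlorine stands on the ring carbon next to that one.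

The level B3LYP-D3(BJ)/def2-SVP and the gas phase are common to the four reaction energies; neither kind of energy has structures of its own: structures and harmonic frequencies are those of B3LYP-D3(BJ)/def2-SVP; a reaction energy is, for both members, the difference between the separate, relaxed molecules of the two sides, left-hand side subtracted from right-hand side; lower means more negative or less positive, and a lower member is named only where the two differ by more than 1.0 kcal/mol; in the free energies the temperature is 298.15 K and each molecule is an ideal gas at 1 atm.

The reaction energies in electronic energy are -21.5 kcal/mol (the 4-pyridyl member) and -24.9 kcal/mol (the 2-chlorophenyl member); the difference comes to 3.4 kcal/mol, and the lower value belongs to the 2-chlorophenyl member.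

For the reaction energy in free energy the calculation returns -20.1 kcal/mol for the 4-pyridyl member and -23.2 kcal/mol for the 2-chlorophenyl member: a difference of 3.1 kcal/mol, and the 2-chlorophenyl member lies lower.

Subtracting the 4-pyridyl member's reaction energy from the 2-chlorophenyl member's gives the energy of a formal exchange: the 2-chlorophenyl member's reaction forwards, the 4-pyridyl member's backwards.

The 4-pyridyl member's reaction energy shifts by +1.4 kcal/mol between electronic energy and free energy; the 2-chlorophenyl member's shifts by +1.7 kcal/mol; that takes the difference from -3.4 kcal/mol to -3.1 kcal/mol: a change of 0.3 kcal/mol.

In this class, where 271 pairs of 249 reactions are counted, this change of the kind of energy shifts a reaction energy by 2.0 kcal/mol and the difference within a pair by 0.4 kcal/mol, median sizes; in eight pairs out of ten the difference changes by at most 0.8 kcal/mol; ranking is possible in electronic energy for 198 pairs: in free energy the ranking comes out the same in 184, opposite in none, too close to call in 14; this pair is part of that count.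

If a further pair from the class is to be judged, estimate the difference in free energy by the one in electronic energy; eight times out of ten the two lie within 0.8 kcal/mol; the lower member stays the lower in 184 of 198 pairs that can be ranked; one reaction energy alone shifts by 2.0 kcal/mol in the median, at least double the 0.4 kcal/mol of a difference; whether the harmonic treatment is right in itself, these counts do not say.

This pair's own difference changes by 0.3 kcal/mol between the two settings, within the rule's 0.8 kcal/mol; in electronic energy as in free energy, the lower reaction energy belongs to the 2-chlorophenyl member.

How often such an estimate holds was counted on some computed cases of the class; for further cases it may hold less often.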